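The forecaster thought first of an alkyl shift joined to the opening of a small ring. What can be read off the drawn structures is this. The reactant `[H]/N=[C:4]1\[O:8][C:9]1(ON)[CH:3](C)C` holds a ring of three atoms, C4, O8 and C9; C4 carries the exocyclic imine nitrogen, and C9 carries the aminooxy group and the isopropyl carbon C3. In the product `[H]/N=[C:4](\[C:9](ON)=[O:8])[CH:3](C)C` the ring is gone. C3-C4 forms, C3-C9 breaks, C4-O8 breaks, and C9-O8 rises to a double bond. The reacting atoms C3, C4, O8 and C9 make up a ring of four atoms at the saddle point.

The forecaster reasoned that positive character would build on C4 where the ring carbon-oxygen bond is stretched, and that the imine nitrogen could share it through its lone pair. It reasoned that C3 would bridge from C9 to C4 to quench this charge, while O8 would become a carbonyl oxygen. The forecaster held that the oxygen lone pairs of the aminooxy group would support the new carbonyl and would make C9 willing to give up C3. In the forecaster's view a rearrangement of this kind without a catalyst should demand a fair amount of energy, because the ring carbon-oxygen bond was expected to be substantially broken where the migration is still incomplete. The forecaster argued that the help from nitrogen and from the aminooxy group should bring the barrier to a moderate height. For the geometry, the forecaster pictured a truly bridged C3, with the forming bond expected to be longer than the breaking one and both expected to be stretched. The forecaster judged that C3 would be roughly shared between its old and new partners, so that the transition state should be called central.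

Now the geometry that the calculation gives. The saddle point shows 2.33 Å for C3-C4 and 1.96 Å for C3-C9 and 2.35 Å for C4-O8 at the transition state. For what follows, the charges are IAO charges and the bond orders are of Wiberg's kind, in the IAO basis, at B3LYP-D3(BJ)/def2-SVP on the data set's geometries. On how far each bond has come: C4-O8 has made 88% of its change in bond order at the transition state, C3-C9 has made 55% of its change in bond order, and C3-C4 has made 26% of its change in bond order. Over the set, the three forming and breaking bonds have made 56% of their change in bond order on average, and the calculation gives a synchronicity of 0.72 at the transition state. The carbonyl in the making appears as C9-O8 with a bond order of 1.51 at the transition state. The charges that the calculation gives include a charge of 0.24 e on C4 and a charge of -0.55 e on O8.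

The energies need a convention: unless something else is named, an energy here is an electronic energy at B3LYP-D3/TZVP in the gas phase, and a barrier is counted from the reactant as the data set optimised it on its own. The energies are the RGD1 data set's own, at B3LYP-D3/TZVP; the set assigned the saddle point to this reaction with a trained classifier and reports no path followed from it at a DFT level; bond orders and charges are ours, at B3LYP-D3(BJ)/def2-SVP on the data set's geometries. The calculation gives a barrier of 41.5 kcal/mol in electronic energy at B3LYP-D3/TZVP in the gas phase (above the reactant as the data set optimised it on its own). For the step as a whole it gives a reaction energy of -36.5 kcal/mol in electronic energy at B3LYP-D3/TZVP in the gas phase (between the molecules of the two sides, each as the data set optimised it on its own). The way back faces a 78.0 kcal/mol reverse barrier in electronic energy at B3LYP-D3/TZVP in the gas phase (above the product as the data set optimised it on its own).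

The verdicts come item by item. On the height of the barrier: the blind forecast of 26.0 kcal/mol for the barrier in electronic energy at B3LYP-D3/TZVP in the gas phase (above the reactant as the data set optimised it on its own) came out 15.5 kcal/mol too low. On the forming bond: the blind forecast of 2.10 Å for C3-C4 at the transition state came out 0.23 Å too short. On the breaking carbon-carbon bond: the forecast of 1.85 Å for C3-C9 came out 0.11 Å too short, which counts as a hit. On the look of the saddle point: the blind forecast that the transition state would be central holds: the saddle point is central.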